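`CC(=O)[C:8]#[N+:1][O-:5].CC(C)/[CH:4]=[CH:2]/[N+](=O)[O-]`

An acetyl group sits on C8 of `CC(=O)[C:8]#[N+:1][O-:5]`, the carbon end of the chain C8, N1, O5, with a formal plus charge on N1 and a formal minus charge on O5. The partner is `CC(C)/[CH:4]=[CH:2]/[N+](=O)[O-]`, an alkene drawn trans: C2 carries a nitro group and one hydrogen, and C4 carries an isopropyl group and one hydrogen. On the right stands one molecule, `CC(=O)[C:8]1=[N:1][O:5][C@H:4](C(C)C)[C@H:2]1[N+](=O)[O-]`. The step drawn here, read from left to right, is a 1,3-dipolar cycloaddition of a nitrile oxide to an alkene.

Two bonds are new on the product side. C8-C2 forms between the carbon with the acetyl group and the carbon with the nitro group. O5-C4 forms between the oxygen and the carbon with the isopropyl group. No atom leaves, and no bond is gone outright. C2-C4, the double bond of the alkene, drops to a single bond. C8-N1, drawn triple on the left, is drawn double on the right, and the formal charges on N1 and O5 are gone. The new ring has five atoms: C8, N1, O5, C4 and C2. In it, C4 and C2 are stereocentres, each with its configuration as drawn.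

By reaction energy is meant the difference between the separate, relaxed molecules of the two sides; one set of geometries, optimised at B3LYP-D3(BJ)/def2-SVP, serves both levels; electronic energies in the gas phase are used throughout. At M06-2X/def2-TZVP this step's reaction energy is -49.1 kcal/mol; at ωB97M-V/def2-TZVP it is -53.1 kcal/mol, a shift of -4.0 kcal/mol. In this class, with 1,539 steps counted, the median shift is -4.3 kcal/mol, with eight of ten between -5.1 kcal/mol and -3.3 kcal/mol; this step, one of those counted, lies inside that span. With a further step of this class in hand, its reaction energy at M06-2X/def2-TZVP less 4.3 kcal/mol stands for the one at ωB97M-V/def2-TZVP; 1.0 kcal/mol is the margin, that span's farthest reach from its median; it is the shift's spread that the margin measures: how near either level comes to the true value is another matter. Worked on this step, -49.1 kcal/mol less 4.3 kcal/mol makes -53.4 kcal/mol; the calculation at ωB97M-V/def2-TZVP has -53.1 kcal/mol, 0.3 kcal/mol away, inside the margin.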